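Let us start with what stands on the whiteboard. The reactant is `O=[CH:1][CH2:9][N:8]=[CH2:3]`. C9 is a methylene carbon, and it sits between two groups: on one side the formyl carbon C1 with its oxygen, on the other the nitrogen N8. N8 in turn carries a double bond to the terminal methylene C3. The product is `O=[CH:1][N+:8](=[CH2:3])[CH2-:9]`. Here the formyl group is attached to N8, the nitrogen bears a formal positive charge, and C9 is left as a terminal methylene with a formal negative charge.

What has to happen, then? C9-C1 breaks, and C1-N8 forms. The formyl group moves from the carbon to the neighbouring nitrogen, while C9 and N8 stay bonded throughout. At the saddle point the reacting atoms C1, C9 and N8 form a ring of three atoms. The geometries we work with, that of the saddle point and those of the minima on both sides, were optimised at B3LYP-D3(BJ)/def2-SVP; each of the other levels is a single point on these geometries.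

Now the questions we put to ourselves. How high is the climb for a formyl group that shifts across one bond and leaves two formal charges in the product? And how does that number move when we keep the geometries and change the level?

We fix our convention for what comes next: energies are given in electronic energy at B3LYP-D3(BJ)/def2-SVP in the gas phase, unless something else is named, and a barrier is counted from the minimum at the reactant end of the path.

We take the levels by their names, beginning with the geometry's own and its partner that lacks the dispersion term, then the two with the triple-zeta basis. For the shift of the formyl group, on the geometries optimised at B3LYP-D3(BJ)/def2-SVP, the saddle point's and those of the minima on both sides, the barrier in electronic energy above the minimum at the reactant end of the path in the gas phase comes to 46.5 kcal/mol at B3LYP-D3(BJ)/def2-SVP, 46.5 kcal/mol at B3LYP/def2-SVP, 48.8 kcal/mol at M06-2X/def2-TZVP and 51.8 kcal/mol at ωB97M-V/def2-TZVP.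

Next we ask where the product end lies. The geometry's own level yields a 27.8 kcal/mol reaction energy in electronic energy between the minima at the two ends of the path at B3LYP-D3(BJ)/def2-SVP in the gas phase. Its partner has a 28.4 kcal/mol reaction energy in electronic energy between the minima at the two ends of the path at B3LYP/def2-SVP//B3LYP-D3(BJ)/def2-SVP in the gas phase. The third level in our order returns a 31.7 kcal/mol reaction energy in electronic energy between the minima at the two ends of the path at M06-2X/def2-TZVP//B3LYP-D3(BJ)/def2-SVP in the gas phase. From the fourth we obtain a 34.5 kcal/mol reaction energy in electronic energy between the minima at the two ends of the path at ωB97M-V/def2-TZVP//B3LYP-D3(BJ)/def2-SVP in the gas phase.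

Now the shifts of the barrier, in the same order of levels. To begin, set against B3LYP-D3(BJ)/def2-SVP, B3LYP/def2-SVP//B3LYP-D3(BJ)/def2-SVP moves the barrier, counted from the minimum at the reactant end of the path, by 0.0 kcal/mol, which counts as about the same, both in electronic energy in the gas phase. Going on, set against B3LYP-D3(BJ)/def2-SVP, M06-2X/def2-TZVP//B3LYP-D3(BJ)/def2-SVP raises the barrier, counted from the minimum at the reactant end of the path, by 2.3 kcal/mol, both in electronic energy in the gas phase. And for the remaining level, set against B3LYP-D3(BJ)/def2-SVP, ωB97M-V/def2-TZVP//B3LYP-D3(BJ)/def2-SVP raises the barrier, counted from the minimum at the reactant end of the path, by 5.3 kcal/mol, both in electronic energy in the gas phase.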